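The bonds to be broken in `CC[n:9]1[n:2][c:4](-c2cc(F)cc(F)c2)[o:1][c:5]1=O>>CC[N-:9][N+:2]#[C:4]c1cc(F)cc(F)c1.O=[C:5]=[O:1]` are C4-O1 and N9-C5, and both lie in the ring of the reactant. As drawn, from left to right, this step is a loss of carbon dioxide from a 1,3,4-oxadiazol-2(3H)-one to a nitrile imine. The reactant `CC[n:9]1[n:2][c:4](-c2cc(F)cc(F)c2)[o:1][c:5]1=O` has a five-membered ring that runs N9, N2, C4, O1, C5 and back to N9. N9 bears an ethyl group, and C4 bears a phenyl ring with fluorine atoms at both meta positions. C5 is the carbonyl carbon of the ring: it holds an exocyclic oxygen by a double bond and has single bonds to O1 and N9. C4 is joined to N2 by a double bond and to O1 by a single bond. No new bond joins atoms that were apart in the reactant, and the two breaks cut the ring into two fragments. One fragment holds C5 and O1: C5-O1 rises to a double bond, and C5 now bears two doubly bonded oxygen atoms in carbon dioxide, `O=C=O`. The other fragment, `CC[N-:9][N+:2]#[C:4]c1cc(F)cc(F)c1`, is an open chain of N9, N2 and C4: C4-N2 is a triple bond, N2 bears a formal positive charge, and N9 bears a formal negative charge. C4 now has two neighbours, N2 and the difluorophenyl ring. The geometries come from B3LYP-D3(BJ)/def2-SVP; the barriers, electronic energies in the gas phase, count from the reactant at its lowest located minimum. At M06-2X/def2-TZVP this step's barrier is 61.0 kcal/mol, at ωB97M-V/def2-TZVP 62.3 kcal/mol: a move by +1.3 kcal/mol. The median move among 111 steps of its class computed alike is +0.9 kcal/mol; eight of ten moves range from +0.5 kcal/mol to +1.5 kcal/mol: this step lies inside that span. The barrier at ωB97M-V/def2-TZVP of a next step computed alike is estimated by its barrier at M06-2X/def2-TZVP with the class's median added, give or take 0.6 kcal/mol: in the class itself that held for eight of ten or more of the steps. With nothing added this step's barriers at M06-2X/def2-TZVP and at ωB97M-V/def2-TZVP lie 1.3 kcal/mol apart; adding the median gives 61.9 kcal/mol and leaves 0.4 kcal/mol: within the allowance. This step belongs to the 111 steps counted.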